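`CC(=O)OC[C@@H:8](C)[C:4](=O)[N:6]=[N+:2]=[N-:1]`

As drawn, C8 carries four different substituents: a hydrogen, a methyl group, a methylene group that leads through an oxygen to an acetyl group, and the carbonyl carbon C4. C4 holds a doubly bonded oxygen and is also bonded to N6, the nitrogen at the near end of an azide chain of three nitrogen atoms, N6, N2 and N1. N6 is doubly bonded to N2, and N2 is doubly bonded to N1. The chain has a formal positive charge on N2 and a formal negative charge on N1. The whole reactant is `CC(=O)OC[C@@H](C)C(=O)N=[N+]=[N-]`, an acetate ester at one end and an azide at the other; with its reacting atoms labelled, it reads `CC(=O)OC[C@@H:8](C)[C:4](=O)[N:6]=[N+:2]=[N-:1]`.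

The reaction as a whole is `CC(=O)OC[C@@H:8](C)[C:4](=O)[N:6]=[N+:2]=[N-:1]>>CC(=O)OC[C@@H:8](C)[N:6]=[C:4]=O.[N:2]#[N:1]`. In this single step, C8 changes its partner: the C8-C4 bond breaks, the N6-N2 bond breaks, and a new C8-N6 bond forms. C4-N6 rises to a double bond in the same step, and N2-N1 becomes a triple bond. Two products result. N2 and N1 leave as dinitrogen, `N#N`. The remaining atoms make up `CC(=O)OC[C@@H:8](C)[N:6]=[C:4]=O`, in which N6 is bonded to C8 and doubly bonded to C4, while C4 keeps its doubly bonded oxygen, giving an isocyanate group. The hydrogen, the methyl group and the methylene group all stay on C8, and the drawn arrangement at C8 is carried over, with N6 in the position that C4 held. The acetate ester stays intact in the product, with its oxygen two bonds from C8, exactly as in the reactant.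

This reaction's class has a card, which rests on 34 reactions of our own computing; each is, as drawn, a Curtius rearrangement, and has a path that joins its two ends; all of them start from an acyl azide in which a secondary carbon shifts (Curtius). The level is ωB97M-V/def2-TZVP//B3LYP-D3(BJ)/def2-SVP in the gas phase, the energies are electronic, and a barrier counts from the minimum at the reactant end of the path. From 25.7 kcal/mol to 29.6 kcal/mol run the middle eight tenths of the card's barriers; the median of all is 26.5 kcal/mol. The card's test on itself: each member is left out in turn and given the median of the others; the mean absolute error is 1.1 kcal/mol, and 79% of the estimates lie within two kcal/mol. This reaction's own estimate, made without it, is 26.5 kcal/mol. Calculated, the barrier is 26.7 kcal/mol. Against the card's middle eight tenths this barrier lies inside the span. The estimate is 0.2 kcal/mol too low; this miss is smaller than the card's mean error, 1.1 kcal/mol. At the saddle point, C8-N6: between 2.19 Å and 2.26 Å in eight of ten of the card's reactions, 2.20 Å by the card's estimate, 2.18 Å in the calculation; C8-C4: between 1.60 Å and 1.64 Å in eight of ten of the card's reactions, 1.60 Å by the card's estimate, 1.60 Å in the calculation; N6-N2: between 1.75 Å and 1.81 Å in eight of ten of the card's reactions, 1.79 Å by the card's estimate, 1.81 Å in the calculation. Judged by how far the bond changes have come, the transition state is early.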